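As drawn in `C1OCC12[NH:8][CH2:2]2>>C1OCC12[NH2+:8][CH-:2]2`, the nitrogen N8 bears one hydrogen and the carbon C2 bears two, H2 among them, and these two atoms are bonded to each other. The class of this step gathers steps that start from one molecule, drawn from two public data sets and recomputed alike, in each of which, as here, a hydrogen-nitrogen bond forms and a carbon-hydrogen bond breaks. For the class it counts which bonds change and which of them share an atom, nothing else in the molecule; no member has more than 9 non-hydrogen atoms. The reactant, `[CH2:2]1[NH:8]C12COC2`, is a spiro compound built from two saturated rings that share one quaternary carbon. One ring has three members: that shared carbon, a nitrogen and a methylene carbon. The other has four members: the shared carbon, two methylene carbons and an oxygen. N8 and C2 belong to the aziridine ring, and each is bonded to the shared carbon, which bears no hydrogen. The oxetane oxygen is separated from the shared carbon by a methylene carbon on either side. Both N8 and C2 start without formal charge. In this step H2 passes from carbon to the neighbouring nitrogen: C2-H2 breaks and N8-H2 forms. The product, `[CH-:2]1[NH2+:8]C12COC2`, has a second hydrogen on N8, which now carries a formal positive charge, while C2 keeps one hydrogen and carries a formal negative charge. Barriers from the minimum at the reactant end of the path, in electronic energy, in the gas phase, on geometries optimised at B3LYP-D3(BJ)/def2-SVP. This step's barrier reads 68.4 kcal/mol at M06-2X/def2-TZVP and 65.9 kcal/mol at ωB97M-V/def2-TZVP, a move by -2.5 kcal/mol. That move has a median of -1.2 kcal/mol in its class (223 steps computed alike) and runs from -2.5 kcal/mol to 0.0 kcal/mol in eight of ten: this step lies at the lower edge of that span. A median move of -1.2 kcal/mol is less than the scatter around it: the allowance counts for more than the median; for a next step computed alike expect the barrier at ωB97M-V/def2-TZVP within 1.3 kcal/mol of its barrier at M06-2X/def2-TZVP plus the class's median: the sum lay that near in eight of ten or more of the steps counted. This step itself: 68.4 kcal/mol at M06-2X/def2-TZVP against 65.9 kcal/mol at ωB97M-V/def2-TZVP, 2.5 kcal/mol apart; with the median added 67.2 kcal/mol, 1.3 kcal/mol apart: within the allowance. This step is itself among the 223 steps counted.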